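`CS(=O)(=O)[CH-:2][S@@+:7](C)[CH2:5][CH:6]=[CH2:3]>>CS(=O)(=O)[C@@H:2]([CH2:3][CH:6]=[CH2:5])[S:7]C`

`C[S@@+:7]([CH2:5][CH:6]=[CH2:3])[CH-:2][N+:4](=O)[O-]>>C[S:7][C@H:2]([CH2:3][CH:6]=[CH2:5])[N+:4](=O)[O-]`

The pair shown is made of two reactions of a single class: each time, from left to right as drawn, a [2,3]-sigmatropic rearrangement of an allylic sulfonium or ammonium ylide.

Same in both, the methylsulfonyl member and the nitro member: the five atoms whose bonds change, C2, S7, C5, C6 and C3, and how they are joined. On the left-hand side stands one molecule, a sulfur ylide. S7 carries a formal plus charge and holds a methyl group, C2 and the allyl chain C5-C6-C3 through C5; C2 carries a formal minus charge. On the right-hand side there is again one molecule, with no formal charge on S7 or C2. S7 now holds just its methyl group and C2.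

In both members the new bond is C3-C2, and C5-S7 is lost. C3-C6 drops to a single bond, and C6-C5 rises to a double bond. C2 now carries the allyl chain through C3, with C5 as its methylene end.

The one changed group is the group on C2: a methylsulfonyl group in the methylsulfonyl member, joined through its sulfur, and a nitro group in the nitro member, joined through N4. On both sides it stands directly on C2, one end of the new C3-C2 bond. S7, one end of the lost C5-S7 bond, is the neighbour of C2.

Which member has the lower, that is the more negative, reaction energy is said only for differences above 1.0 kcal/mol; the structures of reactants and products were optimised once, at B3LYP-D3(BJ)/def2-SVP, and both levels use them; both reaction energies are defined alike: the difference between the reactant and the product, each at its lowest located minimum, with the left-hand side subtracted; neither the kind of energy nor the medium changes: each number is an electronic reaction energy in the gas phase.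

For the reaction energy at M06-2X/def2-TZVP the calculation returns -38.8 kcal/mol for the methylsulfonyl member and -40.9 kcal/mol for the nitro member; the nitro member's reaction energy is the lower of the two, by 2.1 kcal/mol.

The methylsulfonyl member has a reaction energy of -38.6 kcal/mol at ωB97M-V/def2-TZVP, the nitro member one of -41.3 kcal/mol, so that the nitro member lies 2.7 kcal/mol lower.

The nitro member's reaction energy less the methylsulfonyl member's equals the energy of an exchange on paper, in which the nitro member's reaction runs forwards and the methylsulfonyl member's backwards.

Between M06-2X/def2-TZVP and ωB97M-V/def2-TZVP the shifts in reaction energy are +0.2 kcal/mol for the methylsulfonyl member, -0.4 kcal/mol for the nitro member; the difference reads -2.1 kcal/mol at M06-2X/def2-TZVP and -2.7 kcal/mol at ωB97M-V/def2-TZVP and so changes by 0.6 kcal/mol.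

The count for this class covers 32 pairs built from 41 reactions: one reaction energy shifts by 0.9 kcal/mol and a pair's difference by 0.3 kcal/mol (median sizes); in eight pairs out of ten the difference changes by 0.7 kcal/mol at most; ranking is possible at M06-2X/def2-TZVP for 14 pairs: at ωB97M-V/def2-TZVP the ranking comes out the same in 14, opposite in none, too close to call in none; this pair was itself counted for the class.

On a further pair from this class, carry the difference at M06-2X/def2-TZVP over unchanged; eight times out of ten the difference at ωB97M-V/def2-TZVP lies within 0.7 kcal/mol of that; the lower member stays the lower in 14 of 14 pairs that can be ranked; a difference changes by 0.3 kcal/mol in the median, a reaction energy on its own shifts by 0.9 kcal/mol: at least twice as much; agreement between the two settings is counted; the accuracy of either level is a separate matter.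

This pair's own difference changes by 0.6 kcal/mol between the two settings, within the rule's 0.7 kcal/mol; the nitro member stays the lower member, at M06-2X/def2-TZVP and at ωB97M-V/def2-TZVP.

How often such an estimate holds was counted on some computed cases of the class; for further cases it may hold less often.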